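Let us look at what is on the board before we ask anything of the calculation. One molecule is `C/[N+:2]([O-:1])=[N:4]/C(F)(F)F`. Its chain runs from O1 through N2 to N4. O1 is an end atom and carries the formal negative charge. N2 stands in the middle, holds the formal positive charge and bears a methyl group. N4 is the other end and bears the trifluoromethyl group, and a double bond joins it to N2 as drawn. The partner is `CO[C:7]#[CH:6]`, with a triple bond between C6 and C7. C7 bears the methoxy group and C6 bears a hydrogen.

So each end of the chain has to find a carbon, and there are two ways to do that. Two bonds form either way, and the new ring holds five atoms: O1, N2, N4 and the two carbons. N4-N2 drops to a single bond and C6-C7 to a double bond in either case. The substituted carbon at oxygen path joins N4 to C6 and O1 to C7 and ends in `CO[C:7]1=[CH:6][N:4](C(F)(F)F)[N:2](C)[O:1]1`. There the carbon with the methoxy group is bonded to O1, and the carbon with the hydrogen is bonded to N4. The substituted carbon at nitrogen path joins N4 to C7 and O1 to C6 and ends in `CO[C:7]1=[CH:6][O:1][N:2](C)[N:4]1C(F)(F)F`. In that ring C7 and its methoxy group are bonded directly to N4 and its trifluoromethyl group.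

What would someone say with only these drawings in hand? The forecaster reasoned that the trifluoromethyl group would drain electron density from N4 and leave O1 as the nucleophilic end. It reasoned that the methoxy lone pair would push density onto C6 and leave C7 electrophilic. The forecaster expected that C6 would therefore pair with N4 and C7 with O1. It argued that the other orientation would bring the methoxy group on C7 right up to the trifluoromethyl group on N4. The forecaster expected that the substituted carbon at oxygen path would have the lower barrier. The forecaster guessed a figure for the gap between the two barriers as well.

We agree on terms here: unless something else is named, an energy here is an electronic energy at ωB97M-V/def2-TZVP on geometries from B3LYP-D3(BJ)/def2-SVP in the gas phase, and a barrier is counted from the separated molecules. On the ordering of the two barriers, the blind forecast that the substituted carbon at oxygen path would have the lower barrier holds: the barrier in electronic energy above the separated molecules at ωB97M-V/def2-TZVP//B3LYP-D3(BJ)/def2-SVP in the gas phase on the substituted carbon at nitrogen path, 25.9 kcal/mol, is higher than that on the substituted carbon at oxygen path, 23.2 kcal/mol. The blind forecast of 3.0 kcal/mol for the gap by which the substituted carbon at oxygen path would lie below the other, both barriers taken in electronic energy above the separated molecules at ωB97M-V/def2-TZVP//B3LYP-D3(BJ)/def2-SVP in the gas phase, came out 0.3 kcal/mol too large, which counts as a hit.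

Now we walk each path up to its saddle point. For the bonds, bond orders are Wiberg bond orders in the IAO basis, at B3LYP-D3(BJ)/def2-SVP. Both saddle points hold a ring of five reacting atoms. We begin with the substituted carbon at oxygen path, where the optimised structure shows N4-C6 at 2.08 Å and O1-C7 at 2.15 Å at the transition state of the substituted carbon at oxygen path. N4-C6 has covered 37% of the way to its product bond order, and O1-C7 has covered 29% of the way to its product bond order.

Now the other path, where the saddle point has N4-C7 at 2.24 Å and O1-C6 at 2.00 Å at the transition state of the substituted carbon at nitrogen path. N4-C7 has covered 30% of the way to its product bond order, and O1-C6 has covered 37% of the way to its product bond order.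

Where do these saddle points stand on the way from reactants to products? The transition state is early in both paths.

With both saddle points on the board, the barrier in electronic energy above the separated molecules at ωB97M-V/def2-TZVP//B3LYP-D3(BJ)/def2-SVP in the gas phase of the substituted carbon at oxygen path lies 2.7 kcal/mol below that of the substituted carbon at nitrogen path. The substituted carbon at oxygen path is favoured over the substituted carbon at nitrogen path, of the paths computed.

What about the two products? The reaction energy in electronic energy between the separate, relaxed molecules of the two sides at ωB97M-V/def2-TZVP//B3LYP-D3(BJ)/def2-SVP in the gas phase on the substituted carbon at nitrogen path, -43.9 kcal/mol, is higher than that on the substituted carbon at oxygen path, -49.7 kcal/mol.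

One more look at the barriers, now with the method behind the geometries. The barrier in electronic energy above the separated molecules at B3LYP-D3(BJ)/def2-SVP in the gas phase on the substituted carbon at oxygen path, 16.1 kcal/mol, is lower than that on the substituted carbon at nitrogen path, 18.0 kcal/mol.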